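In `CC/[N:8]=[C:6](\C)[N:5](C)[C:4](=O)c1ccoc1>>CC[N:8](/[C:6](C)=[N:5]/C)[C:4](=O)c1ccoc1`, C4-N8 has to be made and C4-N5 has to be broken. As drawn, from left to right, this step is a 1,3-shift of an acyl group between the two nitrogens of an amidine. The reactant `CC/[N:8]=[C:6](\C)[N:5](C)[C:4](=O)c1ccoc1` is an amidine whose carbon C6 carries a methyl group and stands between two differently substituted nitrogens. N8 is doubly bonded to C6 and bears an ethyl group. N5 is singly bonded to C6 and carries a methyl group and an acyl group. That acyl group has C4 as its carbonyl carbon, and C4 is joined to a furan ring at the ring carbon one atom removed from the ring oxygen. In the product `CC[N:8]([C:4](=O)c1ccoc1)/[C:6](C)=[N:5]/C`, C4 has passed from N5 to N8. N8 now carries the ethyl group, the acyl group and C6, all three through single bonds. N5-C6 rises to a double bond, and C6-N8 drops to a single bond. A solvent model enters by single points alone, on the geometries optimised in the gas phase; all barriers rest on electronic energies from B3LYP-D3(BJ)/def2-SVP; each barrier stands above the reactant at its lowest located minimum. The barrier of this step is 29.3 kcal/mol in the gas phase, 25.6 kcal/mol in a conductor-like polarizable continuum model of acetonitrile: a change of -3.7 kcal/mol. Taking the 86 counted steps of the class together, the median shift of the barrier is -2.1 kcal/mol; eight of ten lie between -3.8 kcal/mol and -0.8 kcal/mol; this step, itself counted, lies within that span. If a further step of this class is in question, to get the barrier in the conductor-like model of acetonitrile, take 2.1 kcal/mol off the one in the gas phase, the margin being 1.7 kcal/mol, the farthest that the span runs from its median; the margin speaks of the shift alone and leaves open whether the continuum model is right; at 1.7 kcal/mol the margin is over half of the median's 2.1 kcal/mol: the rule says which way the barrier shifts rather than how far. Carried out on this step, the rule gives 29.3 kcal/mol less 2.1 kcal/mol, that is 27.2 kcal/mol; in the conductor-like model of acetonitrile the calculation finds 25.6 kcal/mol, so that 1.6 kcal/mol lies between the two, inside the margin; the barrier in the gas phase, left as it is, lies 3.7 kcal/mol from the value computed in the conductor-like model of acetonitrile.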